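`C/[CH:7]=[N+:3](/C)[O-:6].C/[CH:5]=[N:1]/C>>C[C@@H:7]1[N:3](C)[O:6][C@H:5](C)[N:1]1C`

`C=C/[CH:7]=[N+:3](/C)[O-:6].C/[CH:5]=[N:1]/C>>C=C[C@@H:7]1[N:3](C)[O:6][C@H:5](C)[N:1]1C`

One class holds both reactions shown: taken from left to right as drawn, either one is a 1,3-dipolar cycloaddition of a nitrone to an imine.

Same in the methyl member and the vinyl member: the imine on the left-hand side, a double bond between C5 and N1 with a methyl group on each of these two atoms. Beside it stands the nitrone, with a double bond between C7 and N3, a methyl group and O6 on N3, a formal plus charge on N3 and a formal minus charge on O6. The right-hand side of each reaction is one neutral molecule holding a ring of five atoms: C7, N3, O6, C5, N1, and back to C7. Two bonds form, C7-N1 and O6-C5. C7-N3 drops to a single bond, and N1-C5 drops to a single bond. Neither of these two is gone outright, and both formal charges are gone. The one change between the members is the group on C7: methyl in the methyl member, vinyl in the vinyl member. That group sits directly on an atom whose bonds change. On the left-hand side its carbon partner is the double-bonded C7 of the nitrone; on the right-hand side it hangs off the ring at C7, the carbon between N1 and N3.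

Only the kind of energy changes; level and medium stay B3LYP-D3(BJ)/def2-SVP and the gas phase; the same structures, optimised at B3LYP-D3(BJ)/def2-SVP, are used for both kinds of energy, and the harmonic frequencies come from that level; which member has the lower, that is the more negative, reaction energy is said only for differences above 1.0 kcal/mol; both reaction energies are defined alike: the difference between the separate, relaxed molecules of the two sides, with the left-hand side subtracted; zero-point correction means adding, for each molecule, the energy that its harmonic vibrations keep at absolute zero.

In electronic energy the reaction energy of the methyl member is -21.3 kcal/mol and that of the vinyl member -15.0 kcal/mol; the difference comes to 6.3 kcal/mol, and the lower value belongs to the methyl member.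

The reaction energies in the zero-point-corrected energy are -16.8 kcal/mol (the methyl member) and -11.0 kcal/mol (the vinyl member), so that the methyl member lies 5.8 kcal/mol lower.

The difference, the vinyl member's reaction energy less the methyl member's, is what a formal exchange would cost or give: the vinyl member's reaction forwards together with the methyl member's backwards.

The step from electronic energy to the zero-point-corrected energy changes the reaction energy of the methyl member by +4.5 kcal/mol and that of the vinyl member by +4.0 kcal/mol; with its sign, the difference is +6.3 kcal/mol before and +5.8 kcal/mol after the change, 0.5 kcal/mol apart.

Within the class (30 counted pairs from 44 reactions), the median shift of a reaction energy is 4.3 kcal/mol in size, the median change of a difference 0.3 kcal/mol; eight in ten differences change by 0.4 kcal/mol or less; of 23 pairs with a lower member in electronic energy, that member is still the lower in the zero-point-corrected energy in 21, the other one in none, and the call is too close in 2; this pair is one of the pairs counted for the class.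

On a further pair from this class, the difference in the zero-point-corrected energy can be put equal to the one in electronic energy, a rule that is off by 0.4 kcal/mol or less eight times out of ten; the ranking is kept in 21 of 23 ranked pairs; for a single reaction energy the median shift is 4.3 kcal/mol: at least twice a difference's 0.3 kcal/mol; the accuracy of the harmonic treatment is not what these counts test.

Carried over unchanged, this pair's difference would be off by 0.5 kcal/mol, outside the 0.4 kcal/mol allowed; the methyl member stays the lower member, in electronic energy and in the zero-point-corrected energy.

How often such an estimate holds was counted on some computed cases of the class; for further cases it may hold less often.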